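`C[CH:9]([NH:2][C-:8]=[NH2+])[CH3:7]`

The ring in which bonds form and break has five members: C8, N2, C9, C7 and H7. In the starting molecule `C[CH:9]([NH:2][C-:8]=[NH2+])[CH3:7]` four of its five edges are already bonds. C8 is joined to N2, N2 to C9, C9 to C7, and C7 carries H7. The open edge lies between H7 and C8, the carbon that is drawn with a negative formal charge next to the positively charged nitrogen.

What must happen to reach `C[CH:9]=[CH2:7]` and `[H]/[N:2]=[CH:8]\N`? The whole change is `C[CH:9]([NH:2][C-:8]=[NH2+])[CH3:7]>>C[CH:9]=[CH2:7].[H]/[N:2]=[CH:8]\N`. C8-H7 forms. C7-H7 breaks, and C9-N2 breaks. C9-C7 rises to a double bond, and so does C8-N2, while the bond from C8 to the other nitrogen drops to a single bond. One molecule becomes two, an alkene and a fragment that holds both nitrogens.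

Three questions stay open. Where do the atoms stand at the two ends of the stretch in which the bonds change? Is H7 handed from C7 to C8 in one motion, or does it leave one carbon and only then reach the other? And how high is the top of the path, and where does it lie?

Two conventions come ahead of any number. On energies, unless something else is named, an energy here is an electronic energy at B3LYP-D3(BJ)/def2-SVP in the gas phase, and a barrier is counted from the minimum at the reactant end of the path. On bonding, the bond orders are of Wiberg's kind, in the IAO basis.

Start at the reactant end and look at the open edge of the ring, at the distance from H7 to C8, and at the two bonds that are to be given up. In the calculation, at 1% of the stretch of the path in which the bonds change the electronic energy at B3LYP-D3(BJ)/def2-SVP in the gas phase is 8.9 kcal/mol above the minimum at the reactant end of the path, with C8-H7 at 2.05 Å (bond order 0.05), C7-H7 at 1.10 Å (0.89), C9-N2 at 1.50 Å (0.95).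

Next comes the hydrogen itself. It has one carbon on either side, C7 and C8, and the question is how its two bonds are linked. As for their sequence, along the path C7-H7 and C8-H7 change together. At the top of the path the same pair can be looked at again, and there at the transition state, C7-H7 and C8-H7 are about equally far along.

Where on the stretch is that top? The computed profile has a single maximum, and the transition state lies at 48% of the stretch of the path in which the bonds change.

How high is it? The path's own energies yield a barrier of 37.9 kcal/mol in electronic energy above the minimum at the reactant end of the path at B3LYP-D3(BJ)/def2-SVP in the gas phase. A second energy on the same geometries comes out as a barrier of 42.9 kcal/mol in electronic energy above the minimum at the reactant end of the path at ωB97M-V/def2-TZVP//B3LYP-D3(BJ)/def2-SVP in the gas phase.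

What remains is the product end. There the things to look at are the new bond of H7 to C8, the gap between H7 and the carbon that it has left, and the gap between C9 and N2, across which the two fragments part. In the optimised path, at 98% of the stretch of the path in which the bonds change the electronic energy at B3LYP-D3(BJ)/def2-SVP in the gas phase is 11.3 kcal/mol above the minimum at the reactant end of the path, with C8-H7 at 1.10 Å (bond order 0.88), C7-H7 at 2.17 Å (0.03), C9-N2 at 2.29 Å (0.09).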